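`[CH3:1][OH:3].Fc1ccccc1[N:9]=[CH2:8]`

Two bonds have to be made, H1-C8 and H3-N9, and two have to be broken, H1-C1 and O3-H3, in the reaction `[CH3:1][OH:3].Fc1ccccc1[N:9]=[CH2:8]>>[CH2:1]=[O:3].Fc1ccccc1[NH:9][CH3:8]`. As drawn, from left to right, this step is an uncatalysed transfer of two hydrogens from an alcohol to an imine.

The alcohol `[CH3:1][OH:3]` is methanol. Its carbon C1 carries three hydrogens, H1 among them, and a single bond to O3, and O3 carries H3. The imine `[CH2:8]=[N:9]c1ccccc1F` has a methylene end, C8, joined by a double bond to N9. C8 bears two hydrogens and N9 bears none. The other substituent on N9 is a benzene ring of six carbons, and a fluorine atom stands on that ring ortho to N9. No bond of the ring or of its fluorine appears among the bonds that change, and no atom carries a formal charge on either side of the arrow.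

Each reactant contributes a pair of adjacent atoms to the change. C1 and O3 give up one hydrogen each, and C8 and N9 take up one each. H1 is bonded to carbon on both sides of the arrow, whereas H3 is bonded to oxygen on the left and to nitrogen on the right. C1-O3 rises to a double bond, and C8-N9 drops to a single bond.

The products are formaldehyde `[CH2:1]=[O:3]`, in which C1 retains two hydrogens, and the secondary amine `[CH3:8][NH:9]c1ccccc1F`, in which C8 is now a methyl carbon and N9 bears the former H3, that methyl group and the fluorinated ring.

Both barriers are electronic energies in the gas phase, counted from the separated molecules, on geometries from B3LYP-D3(BJ)/def2-SVP. The barrier of this step: 16.8 kcal/mol at B3LYP-D3(BJ)/def2-SVP; 28.1 kcal/mol at ωB97M-V/def2-TZVP; the move, +11.3 kcal/mol. Of its class 76 steps are computed alike: for them that move has a median of +10.8 kcal/mol, and eight of ten lie between +10.2 kcal/mol and +12.0 kcal/mol: this step lies inside that span. A next step of this class computed alike: its barrier at B3LYP-D3(BJ)/def2-SVP plus the class's median, give or take 1.2 kcal/mol, is what to expect at ωB97M-V/def2-TZVP: it held in eight of ten or more of these steps. For this step the sum is 27.6 kcal/mol and the barrier at ωB97M-V/def2-TZVP 28.1 kcal/mol: 0.5 kcal/mol apart, within the allowance; without the median added the miss is 11.3 kcal/mol; this step is one of the 76 steps counted.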